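`CC(C)/[CH:8]=[S+:4]/[O-:5].Brc1ccc([CH:9]=[CH2:3])cc1>>CC(C)[C@@H:8]1[S:4][O:5][C@@H:9](c2ccc(Br)cc2)[CH2:3]1`

`CC(C)/[CH:8]=[S+:4]/[O-:5].C1CC1[CH:9]=[CH2:3]>>CC(C)[C@H:8]1[S:4][O:5][C@H:9](C2CC2)[CH2:3]1`

The two reactions drawn here belong to one class: read from left to right, each is a 1,3-dipolar cycloaddition of a sulfine (a thiocarbonyl oxide) to an alkene.

The one change between the two drawings is the group on C9. The 4-bromophenyl member carries a benzene ring there, with bromine at the ring position opposite the point of attachment, and the cyclopropyl member carries a three-membered carbon ring. In both members this group sits directly on C9, an atom that gains a bond in the reaction. The bromine stands further off, on the far side of its benzene ring.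

Everything else on the drawings is shared. The sulfine has a hydrogen and an isopropyl group on C8, which is double-bonded to S4. S4 carries a positive formal charge and a single bond to O5, which carries the negative one. The alkene is a terminal one: C3 is the bare methylene end, double-bonded to C9, and C9 holds one hydrogen and the varied group.

Two bonds form. C8-C3 joins the sulfine carbon to the methylene end, and O5-C9 joins the oxygen to the substituted alkene carbon. No bond is drawn as breaking. C8-S4 drops to a single bond, and so does C3-C9.

Each product is a neutral five-membered ring running S4, O5, C9, C3, C8. The isopropyl group ends up on C8 and the varied group on C9, beside the ring oxygen. Both of these carbons are stereocentres as drawn.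

Which barrier is the lower is said only for gaps over 1.0 kcal/mol; the barriers are told in electronic energy, all of them at B3LYP-D3(BJ)/def2-SVP; the geometries come from the gas phase for both media; both members' barriers are counted from the separated molecules. Each member's transition state is the exo one; the endo paths are not compared here.

For the 4-bromophenyl member the barrier in the gas phase is 6.0 kcal/mol, for the cyclopropyl member it is 7.7 kcal/mol; the gap is 1.7 kcal/mol, and the lower barrier is the 4-bromophenyl member's.

In a conductor-like polarizable continuum model of toluene the calculation gives 6.7 kcal/mol for the 4-bromophenyl member and 8.7 kcal/mol for the cyclopropyl member: the 4-bromophenyl member has the lower one, by 2.0 kcal/mol.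

The change from the gas phase to the conductor-like model of toluene moves the 4-bromophenyl member's barrier by +0.7 kcal/mol and the cyclopropyl member's by +1.0 kcal/mol; taken as the cyclopropyl member's barrier less the 4-bromophenyl member's, the gap is +1.7 kcal/mol in the gas phase and +2.0 kcal/mol in the conductor-like model of toluene, a move of 0.3 kcal/mol.

Over 436 counted pairs, made of 356 reactions of this class, by size, the median move is 1.2 kcal/mol for a barrier and 0.3 kcal/mol for a gap, and eight gaps of ten move by 0.6 kcal/mol or less; among the 297 pairs with a called gap in the gas phase the order is the same in the conductor-like model of toluene for 272, the other way round for none and too close to call for 25; the count holds this pair too.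

Should a further pair of this class come up, carry the gap over from the gas phase to the conductor-like model of toluene unchanged and allow 0.6 kcal/mol, which covers eight cases of ten; the barriers themselves move at least twice as far: 1.2 kcal/mol in the median against 0.3 kcal/mol; what is counted is how the change of medium carries through a pair, not the error of the continuum model.

Here the gap moves by 0.3 kcal/mol and so lies within the 0.6 kcal/mol that eight of ten keep; the pair's order holds: the 4-bromophenyl member has the lower barrier in the gas phase and in the conductor-like model of toluene.

How often such an estimate holds was counted on some computed cases of the class; for further cases it may hold less often.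

A basis as small as def2-SVP describes oxidised sulfur poorly. The gas-phase barriers are better taken from ωB97M-V/def2-TZVP, which on the same geometries gives 17.6 kcal/mol for the 4-bromophenyl member and 18.8 kcal/mol for the cyclopropyl member.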